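The bonds to be made and broken in `NC[CH:8]([NH2:5])[CH2:7]N.[NH:1]=[CH2:9]>>[H]/[N:5]=[CH:8]/CN.N[CH2:7][CH2:9][NH2:1]` are these: C7-C9 forms, N1-H5 forms, C7-C8 breaks and H5-N5 breaks. What is called its class here: steps of two public data sets, computed anew, whose bonds form, break and change in order between the same elements and in the same pattern as this one's. The first partner, `NC[CH:8]([NH2:5])[CH2:7]N`, is an open chain of three carbons with an amino group on each carbon. C8 is the central carbon of that chain: it bears one hydrogen, the amino group of N5, the methylene carbon C7 and a second, unlabelled aminomethyl group. C7 is a methylene end that carries its own amino group, and N5 bears two hydrogens, H5 being the one that is transferred. The second partner, `[CH2:9]=[NH:1]`, is methanimine: C9 is an unsubstituted methylene carbon joined by a double bond to N1, and N1 bears one hydrogen. Neither molecule carries a formal charge, and neither holds a ring. Two units change their place in this step. The aminomethyl group that contains C7 leaves C8 and attaches at C9, and H5 leaves N5 for N1. In the same step C8-N5 rises to a double bond and C9-N1 drops to a single bond. At the saddle point the reacting atoms form a ring of six atoms, running C8, N5, H5, N1, C9, C7 and back to C8; the unlabelled aminomethyl group on C8 and the amino group on C7 stand outside that ring. One product, `[H]/[N:5]=[CH:8]/CN`, is an imine whose new double bond joins C8 to N5, with one hydrogen left on N5. The other, `N[CH2:7][CH2:9][NH2:1]`, is ethylenediamine, whose new C7-C9 bond links two methylene carbons, and N1 is now an amino nitrogen bearing the former H5 and one further hydrogen. Gas phase, electronic energies, barriers from the separated molecules; the geometries come from B3LYP-D3(BJ)/def2-SVP. At M06-2X/def2-TZVP this step's barrier is 69.2 kcal/mol, at ωB97M-V/def2-TZVP 71.9 kcal/mol: a move by +2.7 kcal/mol. The 88 steps of its class computed alike show +1.9 kcal/mol in the median for that change, eight of ten between +0.4 kcal/mol and +2.6 kcal/mol: this step lies over the upper end of that span. What to allow for on a next step of this class computed alike: 1.5 kcal/mol around the barrier at M06-2X/def2-TZVP with the class's median added, as in eight of ten or more of these steps. This step's own sum, 71.1 kcal/mol, misses its barrier at ωB97M-V/def2-TZVP by 0.8 kcal/mol: within the allowance; the allowance is the longer of the span's two sides, so a step beyond the span's nearer end can still lie within the allowance; taken as it is, the barrier at M06-2X/def2-TZVP misses that at ωB97M-V/def2-TZVP by 2.7 kcal/mol; this step is itself among the 88 steps counted.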